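`O=C(c1ccc[c:3](-[c:2]2[n:9][o:7][c:1](=O)[o:4]2)c1)C(F)(F)F`

Let's start at the board with the ring. C2 carries the aryl carbon C3, and the five-membered ring runs C2, N9, O7, C1, O4. C1 bears a carbonyl oxygen outside the ring, and a trifluoroacetyl group stands meta to C3 on the aryl ring. We write the step out: `O=C(c1ccc[c:3](-[c:2]2[n:9][o:7][c:1](=O)[o:4]2)c1)C(F)(F)F>>O=C(c1ccc[c:3]([N:9]=[C:2]=[O:4])c1)C(F)(F)F.O=[C:1]=[O:7]`.

As drawn, from left to right, this step is a loss of carbon dioxide from a dioxazolone to an isocyanate (the Lossen type).

Across the arrow we see that C3-N9 forms, while C3-C2, N9-O7 and C1-O4 break. C2-O4 rises to a double bond, and O7-C1 gains double-bond character.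

How much should all this cost? The forecaster pictured the whole change as one event. It reasoned that the nitrogen-oxygen bond is weak. It expected the migrating aryl group to assist the cleavage and keep the cost down. The forecaster thought the trifluoroacetyl group would slightly reduce the ring's ability to stabilize positive character, and it expected a barrier a little higher than for plain phenyl. The forecaster reasoned that two very stable cumulenes replace the ring, and it expected the overall change to run downhill.

We need a convention on the board: energies are given in electronic energy at ωB97M-V/def2-TZVP//B3LYP-D3(BJ)/def2-SVP in the gas phase, unless something else is named, and a barrier is counted from the reactant at its lowest located minimum. For the saddle point, the calculation has a barrier in electronic energy above the reactant at its lowest located minimum at ωB97M-V/def2-TZVP//B3LYP-D3(BJ)/def2-SVP in the gas phase that comes to 44.9 kcal/mol. The blind forecast of 33.0 kcal/mol for the barrier in electronic energy above the reactant at its lowest located minimum at ωB97M-V/def2-TZVP//B3LYP-D3(BJ)/def2-SVP in the gas phase was 11.9 kcal/mol too low.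

Now we go through the kinds of energy, one line each. Zero-point energy comes first, with a barrier in electronic energy with zero-point energy above the reactant at its lowest located minimum at ωB97M-V/def2-TZVP//B3LYP-D3(BJ)/def2-SVP in the gas phase that comes to 41.7 kcal/mol. Enthalpy brings a barrier in enthalpy above the reactant at its lowest located minimum at ωB97M-V/def2-TZVP//B3LYP-D3(BJ)/def2-SVP in the gas phase that comes to 42.4 kcal/mol.

The free energy of activation is the free-energy difference between the saddle point and the reactant, the quantity that enters a rate constant. We write down a barrier in free energy (harmonic, 1 M) above the reactant at its lowest located minimum at ωB97M-V/def2-TZVP//B3LYP-D3(BJ)/def2-SVP in the gas phase that comes to 40.4 kcal/mol.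

Next we keep the structures and change the method. On the geometries optimised at B3LYP-D3(BJ)/def2-SVP, the saddle point's and those of the minima on both sides, the barrier in electronic energy above the reactant at its lowest located minimum in the gas phase comes to 42.5 kcal/mol at B3LYP-D3(BJ)/def2-SVP, 41.9 kcal/mol at B3LYP/6-31G(d), 47.4 kcal/mol at PBE0-D3(BJ)/def2-TZVP, 45.8 kcal/mol at ωB97X-D/def2-TZVP and 44.9 kcal/mol at ωB97M-V/def2-TZVP.

Continuum solvent goes on the board at the end of this round. For the polar medium, going from the gas phase to the SMD (solvation model based on density) continuum model of acetonitrile at B3LYP-D3(BJ)/def2-SVP, in electronic energy, moves the barrier, counted from the reactant at its lowest located minimum, by 0.2 kcal/mol, which counts as about the same. For the other medium, going from the gas phase to the SMD (solvation model based on density) continuum model of toluene at B3LYP-D3(BJ)/def2-SVP, in electronic energy, moves the barrier, counted from the reactant at its lowest located minimum, by 0.0 kcal/mol, which counts as about the same.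

Where does the step lead? The path closes with a reaction energy of -42.1 kcal/mol in electronic energy between the minima at the two ends of the path at ωB97M-V/def2-TZVP//B3LYP-D3(BJ)/def2-SVP in the gas phase. The parted molecules show a reaction energy of -39.0 kcal/mol in electronic energy between the separate, relaxed molecules of the two sides at ωB97M-V/def2-TZVP//B3LYP-D3(BJ)/def2-SVP in the gas phase. The blind forecast of -52.0 kcal/mol for the reaction energy in electronic energy between the separate, relaxed molecules of the two sides at ωB97M-V/def2-TZVP//B3LYP-D3(BJ)/def2-SVP in the gas phase was 13.0 kcal/mol too low.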